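Five atoms make up the ring in which the bonds change, and this is the step that holds them: `c1csc([C:6]#[N+:8][O-:7])c1.COC[C:4]#[CH:1]>>COC[c:4]1[c:6](-c2cccs2)[n:8][o:7][cH:1]1`. The step drawn here, read from left to right, is a 1,3-dipolar cycloaddition of a nitrile oxide to an alkyne. Partner A is `[O-:7][N+:8]#[C:6]c1cccs1`, which bears C6, O7 and N8, and partner B is `[CH:1]#[C:4]COC`, which bears C1 and C4.

I start by reading the drawing. Two bonds form, C6-C4 and O7-C1. On partner A, N8 stands between C6 and O7, with the formal positive charge on N8 and the formal negative charge on O7. C6 carries the sulfur-containing ring. On partner B, C4 carries the methoxymethyl group and C1 carries just a hydrogen. The drawing therefore pairs the substituted alkyne carbon with C6 and the carbon bearing hydrogen with O7. C6-N8 and C4-C1 are drawn triple in the starting materials, and both end up inside the new ring. The N8-O7 link stays in place as part of that ring.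

That leaves plenty to ask. How far apart are the reacting atoms at the saddle point? Has one new bond got further than the other? Where does the saddle point lie between starting materials and product? What does it cost to bend each partner into shape, and how high is the climb?

Take the distances. The optimised saddle point shows lengths of 2.25 Å for C6-C4 and 2.27 Å for O7-C1 at the transition state. For scale, the finished ring has C6-C4 measuring 1.44 Å at the product end of the path and O7-C1 measuring 1.34 Å.

Distances alone give a rough view, so bond orders come next. By bond order is meant the Wiberg bond order in the IAO basis, by charge the IAO charge, at B3LYP-D3(BJ)/def2-SVP. The saddle point carries a C6-C4 bond order of 0.25 at the transition state and an O7-C1 bond order of 0.22. C6-C4 stands at 21% of its change in bond order, and O7-C1 stands at 19% of its change in bond order. C6-C4 and O7-C1 are about equally far along at the transition state. The old bonds of the ring atoms stand at an N8-O7 bond order of 1.42 at the transition state, a C6-N8 bond order of 2.05 and a C4-C1 bond order of 2.59. The transition state is early: the two forming bonds have made 20% of their change in bond order on average at the transition state. Along the path the bonds change in one stage.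

Now the energies. The level is ωB97M-V/def2-TZVP//B3LYP-D3(BJ)/def2-SVP in the gas phase, the energies are given in free energy (harmonic, 1 M) and a barrier is counted from the complex of the two partners, unless something else is named. Which pair of frontier orbitals lies closer? Here, the gap from the HOMO of partner B to the LUMO of partner A at B3LYP-D3(BJ)/def2-SVP, 5.7 eV, is smaller than the gap from the HOMO of partner A to the LUMO of partner B at B3LYP-D3(BJ)/def2-SVP, 6.9 eV.

What does the bending cost? In the calculation, the electronic distortion energy of partner B at B3LYP-D3(BJ)/def2-SVP in the gas phase, 5.8 kcal/mol, is smaller than that of partner A, 17.6 kcal/mol. Against that cost stands an electronic interaction energy of -14.0 kcal/mol between the two distorted partners at the transition state at B3LYP-D3(BJ)/def2-SVP in the gas phase.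

How high is the climb? The calculation puts it at a barrier of 21.0 kcal/mol above the complex of the two partners, in free energy (harmonic, 1 M) at ωB97M-V/def2-TZVP//B3LYP-D3(BJ)/def2-SVP in the gas phase.

Where does the step end? The path closes with a -70.8 kcal/mol reaction energy between the minima at the two ends of the path, in free energy (harmonic, 1 M) at ωB97M-V/def2-TZVP//B3LYP-D3(BJ)/def2-SVP in the gas phase.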